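Which groups sit on or next to the reacting atoms of `C/[N:5]=[N+:8](\C)[N-:7]C(=O)C(F)(F)F.CO/[CH:4]=[CH:3]/C>>CO[C@H:4]1[N:7](C(=O)C(F)(F)F)[N:8](C)[N:5](C)[C@@H:3]1C`?

The step drawn here, read from left to right, is a 1,3-dipolar cycloaddition of an azimine to an alkene.

What does the azimine bring? It is a chain of three nitrogens: N5, N8 and N7. N5 bears a methyl group and is drawn double-bonded to N8. N8, the middle atom, bears a second methyl group and the formal positive charge. N7 bears the formal negative charge and a trifluoroacetyl group, whose carbonyl carbon is bonded directly to N7.

What does the alkene bring? Its double bond joins C3 and C4. C4 bears a methoxy group, attached through its oxygen, and one hydrogen. C3 bears a methyl group and one hydrogen. The methoxy and methyl groups are drawn trans across the double bond.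

Which bonds change? Two bonds form, both between the two molecules. N5-C3 forms, joining the methyl-bearing nitrogen to the methyl-bearing carbon. N7-C4 forms, joining the acylated nitrogen to the carbon with the methoxy group. N5-N8 drops to a single bond, and C3-C4 drops to a single bond.

What is new in the product? It holds a ring of five atoms, three nitrogens in a row and two carbons, and it carries no formal charges. Each of C3 and C4 is now a stereocentre.

One level throughout, B3LYP-D3(BJ)/def2-SVP, gas phase, geometries and harmonic frequencies included; in this class two molecules meet at the saddle point; each barrier is taken from the separated molecules. The transition state computed for this step is the endo one. Endo and exo go by the alkene's methyl group here, and not by its ether group. A barrier with zero-point energy is the electronic barrier plus the change in the energy that vibrations retain at absolute zero. The electronic barrier of this step, 6.2 kcal/mol, becomes 7.1 kcal/mol with zero-point energy: the correction amounts to +0.9 kcal/mol. 198 steps of the class are counted: their median correction is +1.6 kcal/mol, and four of five run from +1.2 kcal/mol to +2.0 kcal/mol; this step's correction lies under that range. To estimate a further step of this class, add 1.6 kcal/mol to its electronic barrier and expect to be within 0.4 kcal/mol, as for at least four in five counted steps. Applied here the rule yields 7.8 kcal/mol, the calculation 7.1 kcal/mol; that leaves 0.7 kcal/mol, which is outside the margin. B3LYP-D3(BJ)/def2-SVP puts this step's electronic barrier too low: on the same geometries ωB97M-V/def2-TZVP gives 15.0 kcal/mol.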